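`c1cc(-c2cnc[c:9]([N:4]=[N+:6]=[N-:7])[n:2]2)co1`

A: Look at C9 of the six-membered ring. It carries the azide group, with N4 on the ring carbon, N6 in the middle and N7 at the end. Right next to C9 stands the ring nitrogen N2, and beyond N2 comes the ring carbon that bears the furan ring. The step as drawn is `c1cc(-c2cnc[c:9]([N:4]=[N+:6]=[N-:7])[n:2]2)co1>>c1cc(-c2cnc[c:9]3[n:4][n:6][n:7][n:2]23)co1`.

B: Which new bond does the drawing ask for?

A: N2-N7 forms. The product has a five-membered ring of four nitrogens and one carbon, fused to the six-membered ring.

B: And the name of the step?

A: The step drawn here, read from left to right, is an azide-tetrazole ring closure.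

B: Where do the structures come from?

A: The saddle point and the minima on both sides were optimised at B3LYP-D3(BJ)/def2-SVP in the gas phase. Every other level here is a single point on those structures.

B: Then three things are open. How high is the barrier to this closure, where does the closed product lie against the azide, and how far do the numbers differ from level to level?

A: Start with the geometry's own level. In what comes, energies are given in electronic energy at B3LYP-D3(BJ)/def2-SVP in the gas phase and a barrier is counted from the reactant at its lowest located minimum, unless something else is named. The closure of N2-N7 faces a 20.5 kcal/mol barrier at B3LYP-D3(BJ)/def2-SVP in the gas phase, in electronic energy, above the reactant at its lowest located minimum.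

B: And the two ends of the path?

A: The step comes with a reaction energy of 1.4 kcal/mol at B3LYP-D3(BJ)/def2-SVP in the gas phase, in electronic energy, between the reactant and the product, each at its lowest located minimum.

B: Which level next?

A: One that differs from the geometry's own level in the basis set alone. On the same structures the calculation shows a 17.5 kcal/mol barrier at B3LYP-D3(BJ)/6-31G(d)//B3LYP-D3(BJ)/def2-SVP in the gas phase, in electronic energy, above the reactant at its lowest located minimum. Going from B3LYP-D3(BJ)/def2-SVP to B3LYP-D3(BJ)/6-31G(d)//B3LYP-D3(BJ)/def2-SVP, in electronic energy in the gas phase, lowers the barrier, counted from the reactant at its lowest located minimum, by 3.0 kcal/mol.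

B: And the two ends?

A: They come with a reaction energy of -2.2 kcal/mol at B3LYP-D3(BJ)/6-31G(d)//B3LYP-D3(BJ)/def2-SVP in the gas phase, in electronic energy, between the reactant and the product, each at its lowest located minimum.

B: What about a level with another functional and another basis set?

A: The closure of N2-N7 then has a 22.0 kcal/mol barrier at ωB97X-D/def2-TZVP//B3LYP-D3(BJ)/def2-SVP in the gas phase, in electronic energy, above the reactant at its lowest located minimum. Going from B3LYP-D3(BJ)/def2-SVP to ωB97X-D/def2-TZVP//B3LYP-D3(BJ)/def2-SVP, in electronic energy in the gas phase, raises the barrier, counted from the reactant at its lowest located minimum, by 1.5 kcal/mol.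

B: And the ends of the path there?

A: The step carries a reaction energy of -2.3 kcal/mol at ωB97X-D/def2-TZVP//B3LYP-D3(BJ)/def2-SVP in the gas phase, in electronic energy, between the reactant and the product, each at its lowest located minimum.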